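Look at what sits on the reacting atoms in `C[C:7]#[N+:8][N-:2]c1ccccc1.CO[C:4]#[C:1]C>>CO[c:4]1[n:2](-c2ccccc2)[n:8][c:7](C)[c:1]1C`. In the first partner, C7 carries a methyl group and N2 carries a phenyl ring, with N8 between them and a triple bond joining C7 to N8. In the second partner, C4 carries a methoxy group through its oxygen, C1 carries a methyl group, and a triple bond joins these two carbons. Every one of these atoms bears a group except N8, and none of them bears a hydrogen. The formal charges stand in the three-atom chain: plus on N8 and minus on N2. The second partner carries no formal charge.

Now read across the arrow. The product has a ring of five atoms, running N2, N8, C7, C1, C4 and back to N2. Three of those ring atoms come from the first partner and two from the second, and the two nitrogens stay joined to each other. Two bonds have to form to get there: C7-C1 and N2-C4. Each new bond ties one end of the three-atom chain to one carbon of the second partner. The pairing as drawn puts the methoxy-bearing C4 on the phenyl-bearing N2, and the methyl-bearing C1 on the methyl-bearing C7. In the product, the methoxy group stands on the ring carbon next to N2, and the two methyl groups stand on neighbouring ring carbons. The phenyl ring, the methoxy group and both methyl groups come through unchanged as drawn. No atom is lost: the product holds every atom of both partners. Anyone planning this reaction wants to know how high the pass is between the two partners and the ring.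

Energies are electronic, at B3LYP-D3(BJ)/def2-SVP; the barrier is counted from the complex of the two partners; each number in a solvent rests on single points at the gas-phase geometries and is set against the gas phase; 0.5 kcal/mol or less counts as about the same. For this addition, the calculation finds a barrier of 12.7 kcal/mol in the gas phase. For acetonitrile, the conductor-like model raises the barrier by 1.2 kcal/mol; SMD raises it by 1.0 kcal/mol. For toluene, the conductor-like model raises the barrier by 0.6 kcal/mol; SMD raises it by 0.2 kcal/mol: the second counts as about the same as in the gas phase. In the conductor-like model the barrier comes out 0.6 kcal/mol higher in acetonitrile than in toluene. By charge is meant the IAO charge. The labelled atoms are C7, N8 and N2 of the three-atom chain and C4 and C1 of the second partner; C7-C1 and N2-C4 form, and C7-N8 and C1-C4, triple as drawn on the left, end as bonds of the new ring. Signs aside, the labelled atoms bear about as much charge at the transition state as at the reactant end of the path. In every 100 steps computed alike whose labelled atoms bear about as much charge, signs aside, at the transition state, acetonitrile in the conductor-like model lowers the barrier in 54, raises it in 13 and leaves it about the same in 33: this step belongs to the 13 with the higher barrier; in SMD acetonitrile raises this step's barrier.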